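In `C[C:6](=[O:1])[CH:7]=[C:5]=[O:3]` a methyl group sits on C6, which also carries the carbonyl oxygen O1; C7 bears one hydrogen and links C6 to the ketene carbon C5, which holds O3 and no other substituent. In `CS[C:10]#[C:2]C` the triple bond C2-C10 has a methylthio group on C10 and a methyl group on C2. The product as drawn is `CS[c:10]1[c:5](=[O:3])[cH:7][c:6](C)[o:1][c:2]1C`. As drawn, from left to right, this step is a [4+2] cycloaddition of an alpha-oxoketene with an alkyne to a 4H-pyran-4-one.

Two bonds form, O1-C2 and C5-C10, and no bond is drawn as breaking, so every atom of the two reactants stands in the product. O1-C2 joins the carbonyl oxygen to the alkyne carbon that bears the methyl group. C5-C10 joins the ketene carbon to the alkyne carbon that bears the methylthio group. The oxoketene contributes the four atoms O1, C6, C7 and C5 and the alkyne contributes the two atoms C10 and C2, so a six-membered ring closes.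

In the same step O1-C6 drops to a single bond, C7-C5 drops to a single bond, and C6-C7 rises to a double bond. C2-C10, a triple bond in the reactant, is a double bond in the drawn ring.

The substituents stay on the atoms that carried them in the reactants. In the product, O1 is the ring oxygen, and its two ring neighbours, C2 and C6, each bear a methyl group. C7 is the one ring carbon that bears a hydrogen, and it stands between C6 and C5. C5 now carries O3 as the ring's carbonyl oxygen, with C7 on one side and C10 on the other. C10 bears the methylthio group through sulfur and lies between C5 and C2. Every ring carbon thus carries a group or a hydrogen from the reactants or, in the case of C5, the oxygen O3.

Counted from the complex of the two partners, the energies are electronic, at B3LYP-D3(BJ)/def2-SVP in the gas phase; how far a bond has come is measured by the share made of its change in Wiberg bond order from end to end of the path. The step has a barrier of 20.4 kcal/mol and a reaction energy of -56.3 kcal/mol. The saddle point in numbers: O1-C2 2.22 Å (bond order 0.18) and C5-C10 2.07 Å (bond order 0.34). The 102 steps of its class, computed alike, have a median of 24% for how far the two forming bonds have come at the saddle point, and eight of ten lie between 15% and 27%; here it is 25% on the mean: this step lies inside that span. Halved at the median of their reaction energies, -58.8 kcal/mol, these steps show a median of 21% at the saddle points of the more downhill half and of 26% in the other half: in this class the bonds have come less far at the saddle points of the more downhill steps; this step is of the less downhill half. Its class beside two others computed alike, in the order of their median reaction energies; each gives that median and the median of how far the bonds have come at the saddle points: this step's class, 102 steps: -58.8 kcal/mol, 24%; a four-centre beta-elimination of a 2-substituted ethylsilane, 33 steps: -6.3 kcal/mol, 54%; a [2+2] cycloreversion of a cyclobutanone to a ketene and an alkene, 34 steps: +22.7 kcal/mol, 52%. Over the steps of this step's class the bond in O1-C2's place is the further along at the saddle point in 0 of every 100, the one in C5-C10's place in 81; in 19 the two are level or no call can be made; in this step C5-C10 is the further along. A next step of this step's class has 9 points to allow for around the class's median: eight of ten or more of its steps keep within that; less far the more downhill that next step is.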